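Look at the left-hand molecule, `C[C:2](/[CH:6]=[C:8](/c1ccccn1)[CH:7]=[CH2:5])=[C:4]=O`, and you find a methyl group on C2, right beside the ketene carbon C4, and a pyridyl group on C8. On the right stands `C[C:2]1=[CH:6][C:8](c2ccccn2)=[CH:7][CH2:5][C:4]1=O`. The step drawn here, read from left to right, is a six-electron ring closure of a dienylketene to a cyclohexa-2,4-dienone.

What is the molecule on the left? An open chain: C4 carries the oxygen and is double-bonded to C2, C2 has a single bond to C6, C6 is double-bonded to C8, C8 has a single bond to C7, and C7 is double-bonded to the terminal methylene carbon C5. And the molecule on the right? A six-membered ring ketone with two ring double bonds. Which bond is new? C4-C5 forms, joining the ketene carbon to the methylene end, and no bond breaks. What happens to the double bonds? C2-C6 rises to a double bond and C8-C7 rises to a double bond, while C4-C2 drops to a single bond, C6-C8 drops to a single bond and C7-C5 drops to a single bond. What flanks the new bond in the ring? On one side you have C4 as the ketone carbon, bonded to the methyl-bearing C2; on the other, C5 as a ring methylene, bonded to C7.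

By reaction energy is meant the difference between the minima at the two ends of the path; both levels are run on one set of geometries, from B3LYP-D3(BJ)/def2-SVP; all energies are electronic energies in the gas phase. This step's reaction energy is -32.5 kcal/mol at B3LYP-D3(BJ)/def2-SVP and -29.6 kcal/mol at B3LYP-D3(BJ)/def2-TZVP: a shift of +2.9 kcal/mol. Within the class, over 67 counted steps, the median shift is +2.7 kcal/mol, with eight of ten between +2.2 kcal/mol and +3.1 kcal/mol; this step is among those counted and lies inside that span. On a further step of the class, the estimate of the reaction energy at B3LYP-D3(BJ)/def2-TZVP is the value at B3LYP-D3(BJ)/def2-SVP plus 2.7 kcal/mol, with a margin of 0.5 kcal/mol (how far that span reaches from its median); what the margin covers is the shift's spread among the counted steps, not the error of either level. For this step the rule yields -32.5 kcal/mol plus 2.7 kcal/mol, that is -29.8 kcal/mol; the calculation at B3LYP-D3(BJ)/def2-TZVP has -29.6 kcal/mol; the two values lie 0.2 kcal/mol apart, inside the margin.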